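Bonds to make and break, by atom label, for this step: `COC(=O)[c:7]1[n:3][n:11][cH:1][n:5][n:8]1.CC(C)[C:4]#[CH:2]>>COC(=O)[C@:7]12[N:3]=[N:11][C@H:1]([N:5]=[N:8]1)[C:4](C(C)C)=[CH:2]2`. The step drawn here, read from left to right, is a Diels-Alder reaction of an azine with an alkyne. Two bonds form: C7-C2 and C1-C4. Nothing on the drawing breaks outright; everywhere else the change is in bond order.

The azine is `COC(=O)c1nncnn1`, a six-membered ring of two carbons and four nitrogens, with an ester group on one ring carbon and a hydrogen on the other. The alkyne is `C#CC(C)C`, with a hydrogen on one end and an isopropyl group on the other.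

Labels next. C7 is the ring carbon with the ester group, and its ring neighbours are N3 and N8. C1 stands opposite it, carries the hydrogen, and has N11 and N5 as ring neighbours. On the alkyne, C2 is the hydrogen end and C4 the isopropyl end. Mind the pairing: the alkyne's hydrogen end is tied to the ester-bearing carbon, its isopropyl end to the ring carbon with hydrogen.

The product is `COC(=O)[C@:7]12[CH:2]=[C:4](C(C)C)[C@H:1]([N:11]=[N:3]1)[N:5]=[N:8]2`, a bicyclic cage with C7 and C1 as bridgeheads, linked by three two-atom bridges: N3-N11, N8-N5 and C2-C4. In the azine part, C7-N3, C7-N8, N11-C1 and N5-C1 each drop to a single bond, while N3-N11 and N8-N5 each rise to a double bond. C2-C4 drops from a triple to a double bond.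

Both levels are run on one set of geometries, from B3LYP-D3(BJ)/def2-SVP; electronic energies in the gas phase are used throughout; reaction energies are differences between the separate, relaxed molecules of the two sides. This step's reaction energy reads -36.1 kcal/mol at B3LYP/def2-SVP and -45.4 kcal/mol at B3LYP-D3(BJ)/def2-SVP, a shift of -9.3 kcal/mol. Within the class, over 182 counted steps, the median shift is -8.8 kcal/mol and eight of ten fall between -11.0 kcal/mol and -6.9 kcal/mol; this step is among those counted and lies inside that span. For a further step in this class, its reaction energy at B3LYP/def2-SVP less 8.8 kcal/mol stands for the one at B3LYP-D3(BJ)/def2-SVP, allowing 2.2 kcal/mol (how far that span reaches from its median); such a margin covers the move from one level to the other and says nothing of the error left at the second. Worked on this step, -36.1 kcal/mol less 8.8 kcal/mol makes -44.9 kcal/mol, where B3LYP-D3(BJ)/def2-SVP gives -45.4 kcal/mol; the two values lie 0.5 kcal/mol apart, inside the margin; if the 8.8 kcal/mol is left out, the gap comes to 9.3 kcal/mol.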